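`O=[c:4]1[o:3][n:7][c:5](-[c:9]2cccc(-c3ccco3)c2)[o:8]1`

Bonds to make and break: C9-N7, C9-C5, N7-O3 and C4-O8, in `O=[c:4]1[o:3][n:7][c:5](-[c:9]2cccc(-c3ccco3)c2)[o:8]1>>O=[C:4]=[O:3].c1coc(-c2ccc[c:9]([N:7]=[C:5]=[O:8])c2)c1`. As drawn, from left to right, this step is a loss of carbon dioxide from a dioxazolone to an isocyanate (the Lossen type).

The reactant `O=[c:4]1[o:3][n:7][c:5](-[c:9]2cccc(-c3ccco3)c2)[o:8]1` is a single molecule, and all the action is inside it. Its dioxazolone ring has five atoms, in the order C4, O3, N7, C5, O8, and O8 is bonded back to C4. C4 is the carbonyl carbon: it carries an unlabelled exocyclic oxygen and is bonded to both ring oxygens, O3 and O8. O3 is bonded to N7, and N7 carries a double bond to C5 as drawn. C5 is the ring atom with the substituent: a benzene ring joined through C9. That benzene ring has a furan ring meta to C9, attached through the carbon next to the furan oxygen. Both of these rings keep their own bonds across the step, and the furan carries no label.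

Now the changes. C9-C5 breaks and C9-N7 forms, and the aryl group ends up on N7. N7-O3 breaks and C4-O8 breaks, and the molecule comes apart into two fragments. One fragment is C4 with O3 and the exocyclic oxygen: O3-C4 rises to a double bond, and this is carbon dioxide `O=C=O`. The other is the isocyanate `[O:8]=[C:5]=[N:7][c:9]1cccc(-c2ccco2)c1`: C5-O8 rises to a double bond, C5 now bears just N7 and O8, and N7 bears C5 and the aryl carbon C9.

On geometries from B3LYP-D3(BJ)/def2-SVP throughout: electronic energies in the gas phase, with barriers from the reactant at its lowest located minimum. This step's barrier reads 42.4 kcal/mol at B3LYP-D3(BJ)/def2-SVP and 45.2 kcal/mol at ωB97M-V/def2-TZVP, a move by +2.8 kcal/mol. Its class, 132 steps computed alike, has a median of +3.4 kcal/mol for that change, with eight of ten from +2.7 kcal/mol to +4.7 kcal/mol: this step lies inside that span. The barrier at B3LYP-D3(BJ)/def2-SVP with the class's median added came within 1.3 kcal/mol of the barrier at ωB97M-V/def2-TZVP in eight of ten or more of these steps: allow for as much on a next step of the class. On this step itself 42.4 kcal/mol with the median added gives 45.8 kcal/mol, 0.6 kcal/mol from the 45.2 kcal/mol at ωB97M-V/def2-TZVP: within that allowance.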